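Butadiene, `[CH2:8]=[CH:6][CH:9]=[CH2:5]`, carries no substituent: its ends C8 and C5 are unsubstituted methylene carbons, and C6 and C9 between them each hold one hydrogen. The second reactant, `[CH2:7]=[C:2]1CC(=O)OC1=O`, has its reacting double bond outside a five-membered ring. C7 is an unsubstituted methylene end, and C2 is a ring atom. C2 is bonded directly to a ring carbonyl carbon on one side and to a ring methylene on the other, and that methylene leads on to the second carbonyl group. The two carbonyl carbons are joined through the ring oxygen.

Both paths make the same bonds. C8-C7 forms and C5-C2 forms, closing a ring of six atoms that shares C2 with the original five-membered ring. C7-C2, C8-C6 and C9-C5 each drop to a single bond, and C6-C9 rises to a double bond. The two paths go by the names endo and exo. The endo path leads to `O=C1C[C@:2]2([CH2:5][CH:9]=[CH:6][CH2:8][CH2:7]2)C(=O)O1` and the exo path to `O=C1C[C@@:2]2([CH2:5][CH:9]=[CH:6][CH2:8][CH2:7]2)C(=O)O1`, two structures that are mirror images; the configuration drawn at C2 is arbitrary, as each path gives both enantiomers.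

From these structures the forecaster reasoned that the two approaches would differ in which arm of the ring on C2 lay beneath the diene. On the endo path the carbonyl group on C2 should lie under the forming ring, with weak orbital overlap toward C6 and C9 and good dispersion contact. On the exo path the ring methylene should take that place, and it would offer no orbital stabilization. The forecaster assumed that the carbonyl group would bring a dipolar cost. The forecaster expected that its attraction would outweigh that cost, and that the endo path would have the lower barrier.

The level is ωB97M-V/def2-TZVP//B3LYP-D3(BJ)/def2-SVP in the gas phase and the energies are given in electronic energy, unless something else is named; a barrier is counted from the separated molecules. For the two barriers, the blind forecast that the endo path would have the lower barrier does not hold: the barrier in electronic energy above the separated molecules at ωB97M-V/def2-TZVP//B3LYP-D3(BJ)/def2-SVP in the gas phase on the exo path, 16.4 kcal/mol, and that on the endo path, 16.5 kcal/mol, are about the same. As a gap, the barrier in electronic energy above the separated molecules at ωB97M-V/def2-TZVP//B3LYP-D3(BJ)/def2-SVP in the gas phase of the endo path and that of the exo path lie 0.1 kcal/mol apart, which counts as about the same. The exo path and the endo path lie too close to name a winner.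

The saddle points themselves come next: where does each stand along its path, and which of the two new bonds has come further? Bond orders are Wiberg bond orders in the IAO basis, at B3LYP-D3(BJ)/def2-SVP. For the position on the path, the transition state is early in both paths. Of the two forming bonds, at the exo transition state, C8-C7 is further along than C5-C2, and C8-C7 is further along than C5-C2 at the endo transition state. The two paths are about the same in the mean share of their change in bond order that the two forming bonds have made, the share of its change in bond order that C8-C7 has made, the share of its change in bond order that C5-C2 has made and the synchronicity, all at the transition state.

A second pair of barriers stands beside the first: the barrier in electronic energy above the separated molecules at B3LYP-D3(BJ)/def2-SVP in the gas phase on the exo path, 9.7 kcal/mol, and that on the endo path, 9.6 kcal/mol, are about the same. For the products, the reaction energy in electronic energy between the separate, relaxed molecules of the two sides at ωB97M-V/def2-TZVP//B3LYP-D3(BJ)/def2-SVP in the gas phase on the exo path, -47.9 kcal/mol, and that on the endo path, -47.9 kcal/mol, are about the same.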